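Which number is the barrier of this step, when one saddle point can be quoted in so many ways?

Let us start with the bonds that have to be made and broken, as drawn in `COC/[C:5]([C:8](C)=[O:1])=[C:9](\C)[CH3:7]>>COC/[C:5](=[C:8](\C)[OH:1])[C:9](C)=[CH2:7]`: H7-O1 forms and H7-C7 breaks. As drawn, from left to right, this step is a [1,5] sigmatropic shift of hydrogen from a methyl group, cis to the carbonyl group, to the oxygen of an enone or enal, giving a dienol. The hydrogen leaves the methyl carbon C7 and lands on the carbonyl oxygen O1. Around it the drawing rearranges: C7-C9 rises to a double bond, C5-C8 rises to a double bond, C9-C5 drops to a single bond and C8-O1 drops to a single bond. The reactant is the enone `COCC(C(C)=O)=C(C)C`, and the dienol `C=C(C)/C(COC)=C(/C)O` stands at the other end.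

That leaves three questions open. How high is the saddle point between these two structures? How does its height read once we change the kind of energy we count in? And where does the step land relative to its start?

We need a convention before any height: what follows is electronic energy at ωB97M-V/def2-TZVP on geometries from B3LYP-D3(BJ)/def2-SVP in the gas phase wherever nothing else is named, with each barrier counted from the reactant at its lowest located minimum. On that count, this step faces a 29.7 kcal/mol barrier in electronic energy above the reactant at its lowest located minimum at ωB97M-V/def2-TZVP//B3LYP-D3(BJ)/def2-SVP in the gas phase.

Now let us walk through the kinds of energy, one at a time. Zero-point energy comes in next, and the step then shows a 26.7 kcal/mol barrier in electronic energy with zero-point energy above the reactant at its lowest located minimum at ωB97M-V/def2-TZVP//B3LYP-D3(BJ)/def2-SVP in the gas phase. Enthalpy is the next kind, and there we meet a 26.2 kcal/mol barrier in enthalpy above the reactant at its lowest located minimum at ωB97M-V/def2-TZVP//B3LYP-D3(BJ)/def2-SVP in the gas phase. Harmonic free energy brings us to a 27.8 kcal/mol barrier in free energy (harmonic, 1 atm) above the reactant at its lowest located minimum at ωB97M-V/def2-TZVP//B3LYP-D3(BJ)/def2-SVP in the gas phase.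

The treatment of low modes after Grimme gives each vibration an entropy between that of a harmonic oscillator and that of a free rotor, closer to the rotor the softer the vibration, while zero-point energy and enthalpy stay harmonic. With that treatment the step has a 27.3 kcal/mol barrier in free energy (low modes after Grimme, 1 atm) above the reactant at its lowest located minimum at ωB97M-V/def2-TZVP//B3LYP-D3(BJ)/def2-SVP in the gas phase.

One choice remains, the standard state. Changing it, the harmonic treatment gives a 27.8 kcal/mol barrier in free energy (harmonic, 1 M) above the reactant at its lowest located minimum at ωB97M-V/def2-TZVP//B3LYP-D3(BJ)/def2-SVP in the gas phase. The treatment after Grimme gives a 27.3 kcal/mol barrier in free energy (low modes after Grimme, 1 M) above the reactant at its lowest located minimum at ωB97M-V/def2-TZVP//B3LYP-D3(BJ)/def2-SVP in the gas phase.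

All of these describe one and the same saddle point, and each is correct for its own kind of energy.

Now the third question, where the step leads. One level reports a reaction energy of 11.1 kcal/mol in electronic energy between the minima at the two ends of the path at B3LYP-D3(BJ)/def2-SVP in the gas phase. The other reports a reaction energy of 10.0 kcal/mol in electronic energy between the minima at the two ends of the path at ωB97M-V/def2-TZVP//B3LYP-D3(BJ)/def2-SVP in the gas phase.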